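`CC(C)(C)[S@:3](=[O:5])[S:7][CH2:2]c1cccc(Cl)c1`

Which of the bonds H2-O5, H2-C2 and S7-S3 are made and which are broken in `CC(C)(C)[S@:3](=[O:5])[S:7][CH2:2]c1cccc(Cl)c1>>CC(C)(C)[S:3][OH:5].Clc1cccc([CH:2]=[S:7])c1`, and what stands on each side of the step?

As drawn, from left to right, this step is a syn elimination of a thiosulfinate over five centres, giving a thiocarbonyl compound and a sulfenic acid.

H2-O5 is the new bond, and H2-C2 and S7-S3 are the two bonds that break. S3-O5 drops to a single bond, and C2-S7 rises to a double bond.

The left side holds a single molecule, the thiosulfinate. Its S3 carries a tert-butyl group and is a stereocentre as drawn, with O5 double-bonded to it and S7 single-bonded to it. S7 links S3 to C2, a methylene carbon that carries H2, a second hydrogen and a benzene ring. That ring bears a chlorine atom meta to C2. O5 has no hydrogen on this side, and the hydrogen that it takes comes from C2, the carbon bound to S7.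

The right side holds two molecules. One is the sulfenic acid, in which the tert-butyl group stands on S3, S3 is bound to O5, and O5 bears the former H2 as a hydroxyl group. The stereocentre at S3 is gone in this molecule as drawn. The other is the thiocarbonyl compound, a thioaldehyde in which S7 is a terminal sulfur atom on C2, and the hydrogen on C2 is the second one of the former methylene carbon. No atom carries a formal charge on either side as drawn. At the transition state H2, C2, S7, S3 and O5 form a ring of five atoms.

The class is one in which one molecule becomes two; a reaction energy here is the product side's energy less the reactant side's, taken between the separate, relaxed molecules of the two sides; a single level serves throughout, B3LYP-D3(BJ)/def2-SVP in the gas phase, for geometries and harmonic frequencies too. The correction of this step is -1.7 kcal/mol: its reaction energy is 14.6 kcal/mol in electronic energy and 12.9 kcal/mol with zero-point energy. Zero-point energy is what vibrations hold even at absolute zero, and the correction is its change from the reactant side to the product side; two molecules made from one have fewer vibrations together than the one had. Class aside, over 8,900 computed steps in which one molecule becomes two, none larger than 27 non-hydrogen atoms, the corrections have their median at -3.7 kcal/mol; -5.0 kcal/mol to -2.4 kcal/mol holds four in five; a step of an unknown class can go by the rule by the count of molecules: take 3.7 kcal/mol off its electronic reaction energy, with a margin of 1.3 kcal/mol. The 96 steps counted for this class have their median correction at -2.4 kcal/mol, and four in five of the corrections lie between -2.8 kcal/mol and -1.8 kcal/mol; this step's own correction lies over that range. The reaction energy with zero-point energy of a further step of this class is estimated as its electronic reaction energy less 2.4 kcal/mol, the margin being 0.6 kcal/mol (how far that range reaches from its median: at least four in five of the counted steps stay within that margin); a margin here is on the correction alone, not on the reaction energy's own accuracy. On this step the rule by the count of molecules gives 10.9 kcal/mol against 12.9 kcal/mol computed: 2.0 kcal/mol apart, outside the count's margin of 1.3 kcal/mol. With the class known, 14.6 kcal/mol less 2.4 kcal/mol comes to 12.2 kcal/mol, which leaves 0.7 kcal/mol to the computed 12.9 kcal/mol, outside the class's margin of 0.6 kcal/mol; the nearer estimate is the class's.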